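`C[Si:5](C)(C)[C:6](CC#N)=[O:8]`

Si5-O8 has to form in `C[Si:5](C)(C)[C:6](CC#N)=[O:8]>>C[Si:5](C)(C)[O:8][C:6]CC#N`. Si5-C6 has to break. As drawn, from left to right, this step is a 1,2-shift of silicon from carbon to oxygen in an acylsilane.

The reactant `C[Si:5](C)(C)[C:6](=[O:8])CC#N` is a single neutral molecule with no ring, and the product `C[Si:5](C)(C)[O:8][C:6]CC#N` holds the same atoms, so the two are isomers. In the reactant, Si5 carries three methyl groups and its fourth bond goes to C6. C6 is the carbonyl carbon: it holds O8 by a double bond, and its third substituent is a methylene carbon that leads on to the cyano group. O8 is terminal, bonded to C6 alone, and carries no formal charge. Si5 and O8 are both bonded to C6, so the two atoms of the new bond are neighbours of one and the same carbon. Three atoms make up the reacting centre: Si5, C6 and O8. The methylene carbon and the cyano group stand on both sides of the arrow as drawn, and none of their bonds is among those that change.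

C6-O8 drops to a single bond. In the product, O8 bears two single bonds, to Si5 and to C6. C6 is a divalent carbon, neutral as drawn, with one bond to O8, one to the methylene carbon, and no hydrogen. Si5 keeps its three methyl groups and has O8 as its fourth partner.

Barriers from the reactant at its lowest located minimum, in electronic energy, in the gas phase, on geometries optimised at B3LYP-D3(BJ)/def2-SVP. +2.3 kcal/mol: by so much this step's barrier moves from B3LYP/def2-SVP, 37.6 kcal/mol, to B3LYP-D3(BJ)/def2-SVP, 39.9 kcal/mol. Among the 77 steps of its class computed alike the median move is +1.4 kcal/mol; between +0.6 kcal/mol and +2.1 kcal/mol lie eight of ten: this step lies over the upper end of that span. Add the class's median to a barrier at B3LYP/def2-SVP: in eight of ten or more of these steps the sum lay within 0.8 kcal/mol of the barrier at B3LYP-D3(BJ)/def2-SVP; on a next step of the class allow for as much. For this step the sum is 39.0 kcal/mol and the barrier at B3LYP-D3(BJ)/def2-SVP 39.9 kcal/mol: 0.9 kcal/mol apart, outside the allowance; without the median added the miss is 2.3 kcal/mol; this step is one of the 77 steps counted.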